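What does this allylic cyanate become when it rearranges, and which of its bonds change?

Start with the groups around the reacting atoms in the drawing, `FC(F)(F)[C@@H:7]([CH:1]=[CH2:2])[O:4][C:5]#[N:3]>>FC(F)(F)/[CH:7]=[CH:1]\[CH2:2][N:3]=[C:5]=[O:4]`: C7 carries a trifluoromethyl group, one hydrogen, the oxygen O4 and the vinyl carbon C1. As drawn, from left to right, this step is a [3,3]-sigmatropic rearrangement of an allylic cyanate or thiocyanate to an isocyanate or isothiocyanate.

The reactant is a secondary allylic cyanate, and C7 is its one stereocentre. Its cyanate unit is the chain of O4, C5 and N3: O4 has single bonds to C7 and to C5, and C5 has a triple bond to the terminal nitrogen N3. Its alkene is made of C1, which bears one hydrogen, and C2, a methylene end with two hydrogens. The trifluoromethyl group stands on C7, one bond away from the alkene and one bond away from the oxygen.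

Now the changes. N3-C2 forms and O4-C7 breaks. The other four bonds between these atoms change their order: C1-C2 drops to a single bond, C7-C1 rises to a double bond, C5-O4 rises to a double bond, and N3-C5 passes from a triple bond to a double bond. At the saddle point the reacting atoms C7, C1, C2, N3, C5 and O4 form a ring of six atoms.

New in the product is an isocyanate unit on the methylene carbon C2, and an alkene between C1 and C7, drawn with the trifluoromethyl group cis to C2. C7 is now an alkene carbon that bears the trifluoromethyl group and one hydrogen.

Barriers from the reactant at its lowest located minimum, in electronic energy, in the gas phase, on geometries optimised at B3LYP-D3(BJ)/def2-SVP. Between B3LYP-D3(BJ)/def2-SVP and B3LYP-D3(BJ)/def2-TZVP this step's barrier moves by -1.2 kcal/mol: from 15.6 kcal/mol to 14.4 kcal/mol. The class's own record, 165 steps computed alike: a median move of -2.1 kcal/mol, eight of ten from -2.6 kcal/mol to -0.8 kcal/mol: this step lies inside that span. The barrier at B3LYP-D3(BJ)/def2-SVP with the class's median added came within 1.3 kcal/mol of the barrier at B3LYP-D3(BJ)/def2-TZVP in eight of ten or more of these steps: allow for as much on a next step of the class. For this step too the sum came within the allowance: 13.5 kcal/mol, 0.9 kcal/mol from its barrier at B3LYP-D3(BJ)/def2-TZVP; without the median added the miss is 1.2 kcal/mol; this step is one of the 165 steps counted.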